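`C[C@H:1]([CH2:5]C#N)[O:8][CH:3]=[O:2]>>C/[CH:1]=[CH:5]/C#N.[O:8]=[CH:3][OH:2]`

`CO[CH2:5][C@@H:1](C)[O:8][CH:3]=[O:2]>>CO/[CH:5]=[CH:1]/C.[O:8]=[CH:3][OH:2]`

The pair shown is made of two reactions of a single class: each time, from left to right as drawn, an ester pyrolysis (syn elimination of an acid from a carboxylic or carbonic ester).

The two left-hand structures differ in a single group: C5, the carbon attached to C1, bears a cyano group in the cyanomethyl member and a methoxy group in the methoxymethyl member. The left-hand side of each reaction holds one molecule, a formate ester in which O8 links C1 to the formyl carbon C3, with O2 as its carbonyl oxygen. The right-hand side holds two molecules: an alkene, which differs between the members, and formic acid, which is identical in both. In both reactions H5-O2 forms, while H5-C5 and C1-O8 break. C1-C5 and O8-C3 each rise to a double bond, and C3-O2 drops to a single bond. On both sides the changed group stands on C5, itself an atom whose bonds change; on the right-hand side C5 is an alkene carbon.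

The structures of reactants and products were optimised once, in the gas phase, and both media use them; reaction energies are ranked with their signs, the more negative being the lower, and not ranked at 1.0 kcal/mol or less apart; for both members the reaction energy is taken between the separate, relaxed molecules of the two sides, right-hand side less left-hand side; the level B3LYP-D3(BJ)/def2-SVP and electronic energy are common to the four reaction energies.

For the reaction energy in the gas phase the calculation returns 18.0 kcal/mol for the cyanomethyl member and 16.7 kcal/mol for the methoxymethyl member; the two differ by 1.3 kcal/mol, with the methoxymethyl member the lower.

The reaction energies in a conductor-like polarizable continuum model of toluene are 16.4 kcal/mol (the cyanomethyl member) and 15.2 kcal/mol (the methoxymethyl member): a difference of 1.2 kcal/mol, and the methoxymethyl member lies lower.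

Run the methoxymethyl member's reaction forwards and the cyanomethyl member's backwards, on paper: the energy of that exchange is the methoxymethyl member's reaction energy less the cyanomethyl member's.

Between the gas phase and the conductor-like model of toluene the shifts in reaction energy are -1.6 kcal/mol for the cyanomethyl member, -1.5 kcal/mol for the methoxymethyl member; the difference between the two changes by 0.1 kcal/mol, from -1.3 kcal/mol to -1.2 kcal/mol.

For this class the count runs over 204 pairs, which draw on 220 reactions: the median shift of a reaction energy is 1.7 kcal/mol in size, the median change of a difference 0.2 kcal/mol; eight in ten differences change by 0.4 kcal/mol or less; of 128 pairs with a lower member in the gas phase, that member is still the lower in the conductor-like model of toluene in 124, the other one in none, and the call is too close in 4; this pair is one of the pairs counted for the class.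

Given a further pair from this class, carry the difference in the gas phase over unchanged; eight times out of ten the difference in the conductor-like model of toluene lies within 0.4 kcal/mol of that; the lower member stays the lower in 124 of 128 pairs that can be ranked; one reaction energy alone shifts by 1.7 kcal/mol in the median, at least double the 0.2 kcal/mol of a difference; agreement between the two settings is counted; the accuracy of the continuum model is a separate matter.

This pair: a change of 0.1 kcal/mol in the difference, within the 0.4 kcal/mol that covers eight pairs in ten; in the gas phase as in the conductor-like model of toluene, the lower reaction energy belongs to the methoxymethyl member.

How often such an estimate holds was counted on some computed cases of the class; for further cases it may hold less often.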